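The exam question asks for the height of the barrier of the step `CCC[CH2:7][OH:6].C[C@H](F)[CH:9]=[O:4]>>CCC[CH:7]=[O:6].C[C@H](F)[CH2:9][OH:4]` and for the place of its transition state on the path.

The answer starts from the two structures. On the left stands `CCC[CH2:7][OH:6]`: C7 carries a propyl chain, the oxygen O6, the hydrogen H7 and one further hydrogen, and O6 carries H6. Its partner is `C[C@H](F)[CH:9]=[O:4]`: C9 is a carbonyl carbon with a double bond to O4 and one hydrogen of its own, and next to it stands a stereocentre that bears a fluorine, a methyl group and a hydrogen. The propyl chain stands directly on the reacting carbon C7, and the fluorine stands one carbon away from the reacting carbon C9. On the right, the former H7 is bonded to C9 and the former H6 to O4. Reading the two sides against each other, two bonds form, H7-C9 and H6-O4, and two break, H7-C7 and O6-H6. The stereocentre carries no changing bond. C7-O6 rises to a double bond and C9-O4 drops to a single bond.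

The step drawn here, read from left to right, is an uncatalysed transfer of two hydrogens from an alcohol to a carbonyl group.

For the energies, unless something else is named, barriers are counted from the complex of the two partners and given in electronic energy, in the gas phase, at B3LYP-D3(BJ)/def2-SVP. As for the bonds, by bond order is meant the Wiberg bond order in the IAO basis, by charge the IAO charge.

Following the path from the reactant end, the atoms to watch are H7 between C7 and C9 and H6 between O6 and O4. 4% of the way along the stretch of the path in which the bonds change, the electronic energy at B3LYP-D3(BJ)/def2-SVP in the gas phase lies 11.9 kcal/mol above the complex of the two partners; H7-C9 measures 1.83 Å (bond order 0.07), H6-O4 measures 1.66 Å (0.10), H7-C7 measures 1.12 Å (0.86), O6-H6 measures 0.98 Å (0.77).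

Where does the transition state lie? 48% of the stretch of the path in which the bonds change lies before the transition state.

How high does it stand? The calculation gives a barrier of 27.0 kcal/mol in electronic energy above the complex of the two partners at B3LYP-D3(BJ)/def2-SVP in the gas phase. Beside that figure stands a barrier of 32.1 kcal/mol in electronic energy above the complex of the two partners at ωB97M-V/def2-TZVP//B3LYP-D3(BJ)/def2-SVP in the gas phase.

How far have the four bonds come at that saddle point? At the transition state the four forming and breaking bonds stand, on average, at 48% of their change in bond order; under 40% counts as early and over 60% as late, so it is central; the per cent of the stretch measures something else, the place on the way. Along the path the bonds change in one stage.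

On the product side of the transition state, the bonds to look at are H7-C9 and H6-O4 on one hand and H7-C7 and O6-H6 on the other. 97% of the way along the stretch of the path in which the bonds change, the electronic energy at B3LYP-D3(BJ)/def2-SVP in the gas phase lies 8.4 kcal/mol above the complex of the two partners; H7-C9 measures 1.10 Å (bond order 0.88), H6-O4 measures 0.98 Å (0.76), H7-C7 measures 1.84 Å (0.06), O6-H6 measures 1.64 Å (0.11).

At 97% of that stretch the path is not yet at its end: the energy there lies 12.0 kcal/mol above the minimum at the product end of the path. The step comes out with a -3.6 kcal/mol reaction energy in electronic energy between the minima at the two ends of the path at B3LYP-D3(BJ)/def2-SVP in the gas phase.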